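`C1CC1[C:7](C1CC1)=[O+:3][O-:9].C[OH:5]`

C7 carries two cyclopropyl rings and a double bond to O3. Each of these rings holds three carbon atoms. O3 bears a formal positive charge and a single bond to O9, and O9 bears a formal negative charge. On the other molecule, O5 carries a methyl group and H5.

The reaction as drawn is `C1CC1[C:7](C1CC1)=[O+:3][O-:9].C[OH:5]>>C[O:5][C:7](C1CC1)(C1CC1)[O:3][OH:9]`. As drawn, from left to right, this step is an addition of the O-H bond of a single water or alcohol molecule across a carbonyl oxide, computed in the gas phase.

On the right-hand side C7 holds four single bonds: to the two rings, to O3 and to O5. The former H5 is now bonded to O9, and the methyl group stays on O5. The oxygen chain there runs O5, C7, O3, O9, and H5 closes it off. Reading the two sides against each other, C7-O5 forms, O9-H5 forms and O5-H5 breaks, so two bonds form and one breaks. C7-O3 drops to a single bond in the same step. The formal charges on O3 and O9 are gone on the right-hand side.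

The conventions for the numbers come next. What follows is electronic energy at B3LYP-D3(BJ)/def2-SVP in the gas phase wherever nothing else is named, with each barrier counted from the complex of the two partners. Bond orders are Wiberg bond orders in the IAO basis and charges are IAO charges.

The atoms to watch are C7, O5, O9 and H5. C7 is the atom that O5 must reach, and O9 is the atom that H5 must reach. For these four, the calculation finds that at 4% of the stretch of the path in which the bonds change the electronic energy at B3LYP-D3(BJ)/def2-SVP in the gas phase is 6.3 kcal/mol above the complex of the two partners, with C7-O5 at 2.34 Å (bond order 0.10), O9-H5 at 1.68 Å (0.16), O5-H5 at 1.00 Å (0.72).

Where does the transition state lie? 38% of the stretch of the path in which the bonds change lies before the transition state. That saddle point marks a barrier above the complex of the two partners, in electronic energy at B3LYP-D3(BJ)/def2-SVP in the gas phase that comes to 9.2 kcal/mol. Beside it stands a barrier above the complex of the two partners, in electronic energy at ωB97M-V/def2-TZVP//B3LYP-D3(BJ)/def2-SVP in the gas phase that comes to 8.4 kcal/mol.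

How far have the bond changes come there? Judged by how far the bond changes have come at the transition state, 30% on average (under 40% early, over 60% late), the transition state is early; the per cent of the stretch says where it lies on the way, which is another measure.

How do the two bonds to H5 compare at that point? O9-H5 and O5-H5 are about equally far along at the transition state.

Do they change together or one after the other along the path? Along the path O9-H5 and O5-H5 change together. The path has a single stage.

Where do the three drawn bonds reach the midpoint of their change? C7-O5 has made half of its change by 48% of the stretch of the path in which the bonds change, O9-H5 has made half of its change by 44% of that stretch, and O5-H5 has made half of its change by 45% of that stretch.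

The same four atoms deserve a second look, where at 73% of the stretch of the path in which the bonds change the electronic energy at B3LYP-D3(BJ)/def2-SVP in the gas phase is 6.2 kcal/mol below the complex of the two partners, with C7-O5 at 1.71 Å (bond order 0.71), O9-H5 at 1.00 Å (0.72), O5-H5 at 1.59 Å (0.15). At 73% of that stretch the path is not yet at its end: the energy there lies 15.5 kcal/mol above the minimum at the product end of the path. The step has a reaction energy of -21.7 kcal/mol between the minima at the two ends of the path, in electronic energy at B3LYP-D3(BJ)/def2-SVP in the gas phase.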